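We begin with what stays put: the same atoms, joined in the same order, stand at both ends of this step, and one drawing serves for both. Here is the molecule on our board: `[CH2:8]1[C@@H:2]([C:3](NCCCc2ccccc2)=O)[CH2:5][CH2:1][C@@H:6]([CH2:4]1)[C:7](OC)=O`.

No bond forms or breaks: this is a cyclohexane ring leaving its chair.

We trace the ring as C6-C1-C5-C2-C8-C4, with C4 bonded back to C6. These are the atoms that fold, while the side chains ride along.

Both energies and geometries rest on a neural network potential, OrbMol v2.

C1, C5, C8 and C4 are methylene carbons, and the substituted carbons sit across the ring from each other. C6 carries a methyl ester through C7. C2 carries an amide through C3, and its nitrogen leads along a chain of methylene groups to a phenyl ring.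

The drawing fixes the configuration at C6 and C2, yet it leaves several things open on our board. How do C7 and C3 stand in the chair? What shape does the ring reach at the end of the step? How deep is the pucker at each point? What is the barrier?

In the chair, C7 on C6 is axial and C3 on C2 is axial. A chair with an axial group need not be the lower of the ring's two chairs. From the chair the ring goes over to a twist-boat. The ring's puckering amplitude reads 0.57 Å at the saddle point, against 0.56 Å in the chair and 0.79 Å in the twist-boat.

The potential aims to copy ωB97M-V with def2-TZVPD.

With the shapes placed, we turn to the climb.

Numbers mean gas-phase electronic energy, measured from the starting minimum.

The path from the chair passes over a saddle point 9.8 kcal/mol above the start.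

The path started from one starting conformer.

From the twist-boat, our board carries 5.9 kcal/mol for the reverse step. The second minimum sits 3.9 kcal/mol above the first.

The step ends before the inverted chair, which was not computed.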